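`O=[C:1]=[CH:6]Cl.COC(=O)OC[CH:7]=[O:4]`

Two bonds to make: C6-C7 forms and C1-O4 forms. Two more change as drawn: C6-C1 drops to a single bond and C7-O4 drops to a single bond. No bond breaks outright, and every atom of both reactants is still there in the product.

Now the molecules. The first is chloroketene, `O=[C:1]=[CH:6]Cl`. C1 is the central carbon of the ketene unit, and it carries an unlabelled oxygen through a double bond. C6 is the end carbon, and it carries a chlorine and a hydrogen.

The second is an aldehyde, `COC(=O)OC[CH:7]=[O:4]`. C7 is the formyl carbon, with one hydrogen, O4 as its doubly bound oxygen, and a methylene carbon as its only carbon neighbour. That methylene carbon carries the oxygen of a methyl carbonate group. Read outward from C7, the chain runs through the methylene carbon and that oxygen to the carbonate carbon, which has its own doubly bound oxygen and a methoxy group.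

The product is `COC(=O)OC[C@H:7]1[C@H:6](Cl)[C:1](=O)[O:4]1`, and it holds a four-membered ring. Its ring atoms are C7, C6, C1 and O4: three carbons and one oxygen. The ring is a cyclic ester: C1 keeps its unlabelled oxygen as a carbonyl group, and O4 is the ring oxygen beside it. The chlorine and the hydrogen stay on C6, which now stands between C1 and C7. C7 keeps its hydrogen and the methylene arm, so the methyl carbonate group ends up outside the ring, intact, on the ring carbon next to the one with the chlorine. C6 and C7 are both drawn as stereocentres.

As drawn, this reaction is a [2+2] cycloaddition of a ketene with a carbonyl compound to a beta-lactone; a card of that class is counted over 30 such reactions that we have computed ourselves, each with a path that joins its two ends; all of them pair a monosubstituted ketene with an aliphatic aldehyde, vary in the group on the ketene's end carbon and in the group on the methylene carbon beside the formyl group, and have a halogen and a group bound through O, N, S or Se as their varied groups. The level is ωB97M-V/def2-TZVP//B3LYP-D3(BJ)/def2-SVP in the gas phase, the energies are electronic, and a barrier counts from the separated molecules. The card's barriers have a median of 16.5 kcal/mol; eight of ten lie between 10.9 kcal/mol and 19.7 kcal/mol. With each member left out in turn, the median of the others misses its barrier by 3.2 kcal/mol on the mean and comes within two kcal/mol for 40% of them. For this reaction the estimate, the median of the other members, is 16.2 kcal/mol. The calculation gives a barrier of 16.7 kcal/mol. This barrier lies inside the span in which eight of ten of the card's barriers lie. At 0.5 kcal/mol too low, the estimate's miss is smaller than the card's mean error of 3.2 kcal/mol. At the saddle point, for C6-C7 eight of ten of the card's reactions have 2.22 Å to 2.50 Å, the card estimates 2.35 Å, and the calculation gives 2.26 Å; for C1-O4 eight of ten of the card's reactions have 1.63 Å to 1.90 Å, the card estimates 1.78 Å, and the calculation gives 1.87 Å. The saddle point is early, judged by how far the bond changes have come.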